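In the reaction `C/[N+:1]([CH2-:8])=[CH:9]/C#N.FC(F)(F)[CH:6]=[CH2:4]>>C[N:1]1[CH2:8][C@@H:6](C(F)(F)F)[CH2:4][C@@H:9]1C#N`, a cyano group sits on C9, a methyl group sits on N1, and a trifluoromethyl group sits on C6. The step drawn here, read from left to right, is a 1,3-dipolar cycloaddition of an azomethine ylide to an alkene. The ylide on the left, `C/[N+:1]([CH2-:8])=[CH:9]/C#N`, is a three-atom unit running from C8 through N1 to C9: C8 is a methylene end with a formal negative charge, N1 bears a formal positive charge, and C9 is the doubly bonded carbon of the unit. Its partner, `FC(F)(F)[CH:6]=[CH2:4]`, is an alkene in which C4 is the terminal methylene carbon and C6 is the substituted carbon. The product, `C[N:1]1[CH2:8][C@@H:6](C(F)(F)F)[CH2:4][C@@H:9]1C#N`, is one neutral molecule built on a saturated five-membered ring of N1, C8, C6, C4 and C9. Two bonds form. C9-C4 joins the carbon bearing the cyano group to the methylene carbon of the alkene, and C8-C6 joins the methylene end of the ylide to the carbon bearing the trifluoromethyl group. C4-C6 drops to a single bond. The carbon-nitrogen double bond of the ylide is a single bond on the product side, where the formal charges are gone. C6 and C9 are stereocentres in the product, each drawn with a defined configuration. Energies, geometries and harmonic frequencies alike come from B3LYP-D3(BJ)/def2-SVP, gas phase; in this class two molecules become one; each reaction energy is the difference between the separate, relaxed molecules of the two sides: what the product side has, less what the reactant side has; free energies are for ideal gases at 298.15 K, each species at 1 atm. For this step the calculation gives a reaction energy of -61.4 kcal/mol in electronic energy and of -42.1 kcal/mol in free energy: its correction is +19.3 kcal/mol. By itself the entropy term is +15.3 kcal/mol: of two molecules' translation and rotation only one molecule's is left in the product; the remaining +4.0 kcal/mol of the correction comes from zero-point energy and thermal enthalpy. Class aside, over 22,021 computed steps in which two molecules become one, none larger than 28 non-hydrogen atoms, the correction has a median of +18.1 kcal/mol, and four in five lie between +16.1 kcal/mol and +19.7 kcal/mol; where no class is known, add 18.1 kcal/mol to the electronic reaction energy and keep a margin of 2.0 kcal/mol. That count is mostly of cycloadditions, though, and a whole class of any kind can lie outside its margin, often at about 15 kcal/mol. Set apart as this class, 449 counted steps show a median correction of +18.7 kcal/mol, with +17.6 kcal/mol to +19.7 kcal/mol for four in five; this step lies inside that range. The finer rule puts the reaction energy in free energy of a further step of the class at its electronic reaction energy plus 18.7 kcal/mol, margin 1.1 kcal/mol, that range's farthest reach from its median; neither margin says how accurate a reaction energy is at this level: each measures the spread of the correction. For this step the count of molecules alone leads to -43.3 kcal/mol, the calculation to -42.1 kcal/mol: a gap of 1.2 kcal/mol, inside the count's margin of 2.0 kcal/mol. The class's rule on this step: -61.4 kcal/mol plus 18.7 kcal/mol gives -42.7 kcal/mol, 0.6 kcal/mol from the computed -42.1 kcal/mol, inside the class's margin of 1.1 kcal/mol; the nearer estimate is the class's.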